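Look at the board: `c1c(OC)[c:9]([CH:6]=[CH2:4])c(OC)cc1/C=C/c1ccc(cc1)C(Nc1ccc(C(F)(F)F)cc1)=O.C1[CH:8]CCCC1>>c1cc(ccc1NC(=O)c1ccc(cc1)/C=C/c1cc(OC)[c:9]([CH:6][CH2:4][CH:8]2CCCCC2)c(c1)OC)C(F)(F)F`. On seeing these structures the forecaster thought of a carbon-centred radical adding to an alkene. The forecaster reasoned that the cyclohexyl radical would attack the terminal vinyl carbon C4 and leave a benzylic radical on C6. It expected a delocalised radical from attack at the unsubstituted end, and it expected a clearly exothermic step with an early transition state.

So how high should you put the barrier? The forecaster judged the cyclohexyl radical to be a nucleophilic alkyl radical that would prefer an electron-poor alkene. It reasoned that the two methoxy groups flanking C9 would make the ring electron-rich, and that this would slightly reduce favourable polar effects. The forecaster thought the ortho methoxy groups might twist the vinyl group from the ring plane and cost some conjugation. The forecaster reasoned from the intrinsic barrier expected for an alkyl radical adding to a styrene. It argued that counting from the two partners in contact should raise that barrier. It pictured the cyclohexyl ring lying against the large substrate with more dispersion contact than the transition state would permit. It judged that the electron-rich ring and the ortho twist would add a little more.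

And what about the forming bond? The forecaster reasoned that an early transition state would place C4-C8 well beyond its final length.

Now you can turn to the calculation. In kind, the step is an attack of a carbon radical on the methylene carbon of a vinyl arene. One convention comes next: gas-phase electronic energy is meant, measured from the complex of the two partners. The source of the energies and geometries is a neural network potential named OrbMol v2.

How high is the climb? The two partners face a 6.5 kcal/mol barrier. The blind forecast of 7.0 kcal/mol for the barrier came out 0.5 kcal/mol too high. For the step as a whole, the calculation yields a reaction energy of -31.9 kcal/mol, from the first minimum to the last. The barrier counts from one arrangement and conformer of the partners, and a lower one may exist.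

What do you see in the structures themselves? Take the vinyl bond, with a C4-C6 length of 1.33 Å at the start of the path, then C4-C6 measuring 1.36 Å in the transition state and C4-C6 measuring 1.50 Å at the path's product end. The bond joining the vinyl group to the ring appears with C6-C9 at 1.47 Å in the path's first minimum, then C6-C9 measuring 1.45 Å in the transition structure and C6-C9 measuring 1.38 Å at the path's end.

Now the new bond. The product has a C4-C8 separation of 1.54 Å at the path's product end, and the computed saddle point has C4-C8 of length 2.38 Å in the transition structure. The forecast of 2.35 Å for C4-C8 proved 0.03 Å too short. The potential approximates ωB97M-V with def2-TZVPD.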